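In `[H]/N=[CH:4]\[N+:6](N)=[C-:5]\[H]>>[H]/N=[CH:4]\[CH:5]=[N:6]\N`, the bond C5-C4 has to form and the bond C4-N6 has to break: what becomes of each reacting atom? This step is classed by the bonds that change in it: a carbon-carbon bond forms and a carbon-nitrogen bond breaks; the other members are steps that start from one molecule, taken from a public data set and computed anew, that share this pattern. Of a structure only the changing bonds, and which of them have an atom in common, decide on membership; 10 non-hydrogen atoms is the largest member's size. The reactant is an open chain of five non-hydrogen atoms that carries two formal charges. N6 bears the positive charge and has three partners: C4 by a single bond, C5 by a double bond and an amino nitrogen by a single bond. C5 bears the negative charge and holds one hydrogen, with N6 as its one non-hydrogen neighbour. C4 holds one hydrogen and stands in a double bond to an unlabelled imine nitrogen, which carries a hydrogen of its own. In the step, C4 takes its hydrogen and its imine nitrogen with it from N6 to C5, and these two atoms are already joined to each other. New in the product is the carbon-carbon bond that links C4 to C5. The product carries no formal charge; C5 now bears C4, one hydrogen and the double bond to N6, and N6 bears C5 and the amino nitrogen. Both barriers are electronic energies in the gas phase, counted from the minimum at the reactant end of the path, on geometries from B3LYP-D3(BJ)/def2-SVP. Between M06-2X/def2-TZVP and ωB97M-V/def2-TZVP this step's barrier moves by +1.4 kcal/mol: from 29.4 kcal/mol to 30.8 kcal/mol. The 155 steps of its class computed alike show -0.4 kcal/mol in the median for that change, eight of ten between -1.3 kcal/mol and +1.2 kcal/mol: this step lies over the upper end of that span. A small median move, -0.4 kcal/mol: the allowance is what to mind; the barrier at ωB97M-V/def2-TZVP of a next step computed alike is estimated by its barrier at M06-2X/def2-TZVP with the class's median added, give or take 1.6 kcal/mol: of the steps counted, eight of ten or more bear that out. Left as it stands, this step's 29.4 kcal/mol at M06-2X/def2-TZVP lies 1.4 kcal/mol from its barrier at ωB97M-V/def2-TZVP; the sum with the median, 29.0 kcal/mol, is 1.8 kcal/mol off, outside the allowance; here the barrier at M06-2X/def2-TZVP taken as it is lies nearer than the sum. This step belongs to the 155 steps counted.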